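`C=[C:6](C/[CH:9]=[CH:2]/N)[NH:3]N`

Three bonds to make or break, C6-C9, N3-C2 and N3-C6, stand in this drawing: `C=[C:6](C/[CH:9]=[CH:2]/N)[NH:3]N>>C=[C:6]1C[CH:9]1[CH:2](N)[NH:3]N`. What changes in this step is this: a carbon-carbon bond forms, a carbon-nitrogen bond forms, a carbon-nitrogen bond breaks and a carbon-carbon double bond becomes a single bond; the class of this step holds steps that start from one molecule, taken from two public data sets and computed anew, that share one pattern of such changes with it. Membership goes by the changing bonds and by which of them share an atom, not by what else the molecule bears; the largest member has 10 non-hydrogen atoms. The reactant is one open chain with a hydrazinyl group on it. C6 carries three things: a terminal methylene by a double bond, the nitrogen N3, and a methylene link that leads to C9. C9 is joined to C2 by a trans double bond, and each of these two carbons has one hydrogen. C2 also carries an amino group, and N3 carries one hydrogen and a further amino group. N3-C6 breaks and N3-C2 forms, which hands the hydrazinyl group from C6 to C2. C6-C9 forms in the same step, and C2-C9 drops to a single bond. At the saddle point the reacting atoms C6, C9, C2 and N3 form a ring of four atoms. The product has a new three-membered ring made of C6, C9 and the methylene link. C9 bears C2 outside that ring, and C2 now holds the amino group and the hydrazinyl group on one carbon. Gas phase, electronic energies, barriers from the minimum at the reactant end of the path; the geometries come from B3LYP-D3(BJ)/def2-SVP. This step's barrier reads 76.1 kcal/mol at M06-2X/def2-TZVP and 75.4 kcal/mol at ωB97M-V/def2-TZVP, a move by -0.7 kcal/mol. Eight of ten of the 182 steps of its class computed alike show a move between -2.2 kcal/mol and -0.2 kcal/mol, with a median of -1.1 kcal/mol: this step lies inside that span. For a next step computed alike expect the barrier at ωB97M-V/def2-TZVP within 1.1 kcal/mol of its barrier at M06-2X/def2-TZVP plus the class's median: it held in eight of ten or more of these steps. Taken as it is, this step's barrier at M06-2X/def2-TZVP misses the one at ωB97M-V/def2-TZVP by 0.7 kcal/mol; with the median added it reads 75.0 kcal/mol and misses by 0.4 kcal/mol: within the allowance. The 182 steps counted include this step.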